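`C[CH2:4][NH:3][CH2:5][CH2:6]C`

The bonds to make and break sit among C4, C5, C6 and H4: `C[CH2:4][NH:3][CH2:5][CH2:6]C>>C/[CH:4]=[NH+:3]\[CH2-:5].C[CH3:6]`. What changes in this step is this: a carbon-hydrogen bond forms, a carbon-carbon bond breaks, a carbon-hydrogen bond breaks and a carbon-nitrogen single bond becomes a double bond; the class of this step holds steps that start from one molecule, taken from two public data sets and computed anew, that share one pattern of such changes with it. Membership goes by the changing bonds and by which of them share an atom, not by what else the molecule bears; the largest member has 10 non-hydrogen atoms.

The one reactant, `C[CH2:6][CH2:5][NH:3][CH2:4]C`, is a neutral secondary amine. N3 bears one hydrogen, an ethyl group through C4 and a propyl group through C5. C4 is a methylene carbon with a methyl group on it, and H4 is one of its two hydrogens. C5 is a methylene carbon joined to C6, another methylene carbon, which carries the chain's terminal methyl group.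

Three bonds are made or broken by the drawing. C4-H4 breaks, C6-H4 forms and C5-C6 breaks, which hands H4 from C4 to C6 and cuts the propyl chain. At the saddle point, H4, C4, N3, C5 and C6 form a ring of five atoms.

Two molecules come out of one. The smaller piece, `C[CH3:6]`, is ethane: C6 now bears three hydrogens and the methyl group. In the other, `[CH2-:5]/[NH+:3]=[CH:4]\C`, C4-N3 rises to a double bond. C4 now bears one hydrogen and its methyl group, N3 carries a positive charge and its hydrogen, and C5 is a methylene end with a negative charge.

The two barriers told here count from the minimum at the reactant end of the path; in this class one molecule passes through the saddle point; all at B3LYP-D3(BJ)/def2-SVP in the gas phase, the geometries and harmonic frequencies too. Vibrations keep half a quantum each even at absolute zero: the zero-point energy; its change on the way to the saddle point goes into the barrier. This step's barrier goes from 79.7 kcal/mol in electronic energy to 74.1 kcal/mol with zero-point energy: by -5.6 kcal/mol. In the 69 steps counted for this class the median correction is -5.8 kcal/mol, four in five from -6.5 kcal/mol to -4.4 kcal/mol; this step's correction lies inside that range. With only the electronic barrier of a further step in hand: take off 5.8 kcal/mol, keep 1.4 kcal/mol as margin; at least four of five counted steps lay inside. 79.7 kcal/mol less 5.8 kcal/mol leaves 73.9 kcal/mol; computed: 74.1 kcal/mol; the gap, 0.2 kcal/mol, lies inside the margin. This step's electronic barrier is better taken from ωB97M-V/def2-TZVP, which on the same geometries gives 87.1 kcal/mol.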